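What could the forecaster see, and what could it not? It saw the structures and the list of bonds that change, and it saw no number from any calculation. The reactant is `C[C@@H:8]1[C:6](=O)[O:3][CH2:2][CH:7]=[C:9]1Cl`, and the products are the diene `C=C/C(Cl)=C\C` and carbon dioxide `O=C=O`.

The reactant has a six-membered ring. The ring runs through C8, C6, O3, C2, C7 and C9. C6 is the carbonyl carbon of the ester group, C8 carries a methyl group, C9 carries a chlorine, and C7 and C9 share the ring's double bond. C8-C6 and C2-O3 break. C8-C9 and C7-C2 each rise to a double bond, C9-C7 drops to a single bond, and O3-C6 rises to a double bond.

As drawn, from left to right, this step is a retro-hetero-Diels-Alder loss of carbon dioxide from a 3,6-dihydro-2-pyranone to a diene.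

What could be reasoned from that much? The forecaster judged that neither the methyl group nor the chlorine would be strongly activating. It expected a barrier near that of the parent lactone and trimmed by the two substituents. The forecaster expected C2-O3 to break more readily than C8-C6. It reasoned that oxygen would depart as part of the incipient carbon dioxide, and that the adjacent double bond would activate the allylic C2. The forecaster thought that the carbonyl would reinforce C8-C6. C2-O3 should therefore be the longer of the two at the transition state. The forecaster pictured both bonds stretched, and it concluded that the transition state would be central.

Three things now have to be known: how high the climb is, how long the two bonds are at the top, and how the change is shared out along the path. A figure for a height is worth something only with its terms attached. Those terms come here: unless something else is named, an energy here is an electronic energy at ωB97M-V/def2-TZVP on geometries from B3LYP-D3(BJ)/def2-SVP in the gas phase, and a barrier is counted from the reactant at its lowest located minimum.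

What does the step cost or return from end to end? The calculation arrives at a reaction energy in electronic energy between the separate, relaxed molecules of the two sides at ωB97M-V/def2-TZVP//B3LYP-D3(BJ)/def2-SVP in the gas phase that comes to 1.1 kcal/mol.

Could the surrounding medium alter the height of the climb? Two media and two continuum models can be tried. Going from the gas phase to a conductor-like polarizable continuum model of acetonitrile at B3LYP-D3(BJ)/def2-SVP, in electronic energy, lowers the barrier, counted from the reactant at its lowest located minimum, by 2.4 kcal/mol, while going from the gas phase to the SMD (solvation model based on density) continuum model of acetonitrile at B3LYP-D3(BJ)/def2-SVP, in electronic energy, lowers the barrier, counted from the reactant at its lowest located minimum, by 1.7 kcal/mol. Going from the gas phase to a conductor-like polarizable continuum model of toluene at B3LYP-D3(BJ)/def2-SVP, in electronic energy, lowers the barrier, counted from the reactant at its lowest located minimum, by 1.2 kcal/mol, while going from the gas phase to the SMD (solvation model based on density) continuum model of toluene at B3LYP-D3(BJ)/def2-SVP, in electronic energy, moves the barrier, counted from the reactant at its lowest located minimum, by 0.7 kcal/mol, which counts as about the same.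

That leaves the height itself, and how much it depends on the method. Keeping the structures of the saddle point and of the minima on both sides as B3LYP-D3(BJ)/def2-SVP gave them, the barrier in electronic energy above the reactant at its lowest located minimum in the gas phase is 44.1 kcal/mol at B3LYP-D3(BJ)/def2-SVP, 44.1 kcal/mol at B3LYP/6-31G(d), 43.2 kcal/mol at B3LYP-D3(BJ)/6-31G(d), 50.7 kcal/mol at M06-2X/6-311+G(d,p) and 50.2 kcal/mol at ωB97M-V/def2-TZVP. The blind forecast of 34.0 kcal/mol for the barrier in electronic energy above the reactant at its lowest located minimum at ωB97M-V/def2-TZVP//B3LYP-D3(BJ)/def2-SVP in the gas phase was 16.2 kcal/mol too low.

Next comes the geometry at the top. A distance there is worth reading only beside the distance at the start, so both ends are needed. How far has the ring bond between C8 and C6 stretched? The path starts from a C8-C6 distance of 1.53 Å at the reactant end of the path and comes to a C8-C6 distance of 1.77 Å at the transition state. The forecast of 2.10 Å for C8-C6 was 0.33 Å too long.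

And the bond between C2 and O3? The optimised structures have a C2-O3 distance of 1.42 Å at the reactant end of the path and a C2-O3 distance of 2.21 Å at the transition state. The forecast of 2.20 Å for C2-O3 was 0.01 Å too short, which counts as a hit.

Do lengths tell how much of a bond is gone? That question needs a measure of bonding: by bond order is meant the Wiberg bond order in the IAO basis, by charge the IAO charge, at B3LYP-D3(BJ)/def2-SVP. In these terms the two breaking bonds show a bond order of 0.61 for C8-C6 at the transition state and a bond order of 0.27 for C2-O3. Around the ring the calculation locates a bond order of 1.24 for C8-C9, a bond order of 1.51 for C7-C2 and a bond order of 1.52 for O3-C6. The ring's drawn double bond stands at a bond order of 1.38 for C9-C7.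

Has charge moved between the ring atoms on the way to the top? A charge at the top is read beside the same atom's charge at the start. The ring oxygen shows a charge of -0.33 e on O3 at the reactant end of the path and then a charge of -0.43 e on O3 at the transition state. Its neighbour in the ester group has a charge of 0.51 e on C6 at the reactant end of the path and then a charge of 0.53 e on C6 at the transition state. The methylene carbon has a charge of -0.04 e on C2 at the reactant end of the path and then a charge of -0.09 e on C2 at the transition state. The carbon bearing the methyl group has a charge of -0.17 e on C8 at the reactant end of the path and then a charge of -0.18 e on C8 at the transition state.

How far along is each breaking bond? C8-C6 has covered 35% of the way to its product bond order, and C2-O3 has covered 71% of the way to its product bond order. What of the sequence and the shape of the path? Along the path C2-O3 changes before C8-C6, and the path has a single stage.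

Where, finally, does the saddle point lie between the two ends? On average the two breaking bonds stand at 53% of their change in bond order at the transition state. The blind forecast that the transition state would be central holds: this is a central transition state.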